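Exam question: follow the step `C1C[N+:3]([O-:5])=[CH:7]C1.C[C:9]([N+](=O)[O-])=[CH2:8]>>C[C@@:9]1([N+](=O)[O-])[C@H:7]2CCC[N:3]2[O:5][CH2:8]1` along its path, and give the place of its transition state and the height of its barrier.

The ring in which the bonds change has five atoms: O5, N3, C7, C9 and C8. Three of them, O5, N3 and C7, belong to `[O-][N+]1=CCCC1`; the other two, C9 and C8, belong to `C=C(C)[N+](=O)[O-]`. As drawn, from left to right, this step is a 1,3-dipolar cycloaddition of a nitrone to an alkene.

In `[O-:5][N+:3]1=[CH:7]CCC1`, N3 carries the formal positive charge and O5 the formal negative one, and N3 is double-bonded to C7 inside a ring of five atoms. C7 carries one hydrogen. In `[CH2:8]=[C:9](C)[N+](=O)[O-]`, C9 carries a methyl group and the nitro group, and C8 is the methylene end of the double bond to C9. Two bonds form: C7-C9 and O5-C8. C7-N3 drops to a single bond, and so does C9-C8. As drawn, O5 stays bonded to N3. The product `C[C@:9]1([N+](=O)[O-])[CH2:8][O:5][N:3]2CCC[C@@H:7]21` holds a new ring of five atoms, made up of O5, N3, C7, C9 and C8, and this ring shares N3 and C7 with the ring of the starting nitrone. C7 and C9 are stereocentres in it. The transition state on this path is exo, with the nitro group as the reference group.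

What remains open is a matter of place and height along the path. What follows is electronic energy at B3LYP-D3(BJ)/def2-SVP in the gas phase, with each barrier counted from the complex of the two partners, wherever nothing else is named. Bond orders are Wiberg bond orders in the IAO basis.

The atoms to watch are the pairs C7 with C9 and O5 with C8. 2% into the stretch of the path in which the bonds change, the electronic energy at B3LYP-D3(BJ)/def2-SVP in the gas phase stands at 3.0 kcal/mol above the complex of the two partners; C7-C9 is 2.83 Å long (bond order 0.05), O5-C8 is 2.36 Å long (0.12).

Where does the transition state lie? The transition state comes at 49% of the stretch of the path in which the bonds change.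

How far have the two forming bonds come at the transition state? The two forming bonds have made 42% of their change in bond order at the transition state, on average: by that measure (under 40% early, over 60% late) it is central; where it lies on the way, in per cent of the stretch, is another measure.

How high is the barrier? The climb comes out as an 11.8 kcal/mol barrier above the complex of the two partners, in electronic energy at B3LYP-D3(BJ)/def2-SVP in the gas phase. Right beside it stands a 13.0 kcal/mol barrier above the complex of the two partners, in electronic energy at ωB97M-V/def2-TZVP//B3LYP-D3(BJ)/def2-SVP in the gas phase. The path runs in one stage.

At the next point to look at, the pairs are the same: C7 with C9, O5 with C8. 50% into the stretch of the path in which the bonds change, the electronic energy at B3LYP-D3(BJ)/def2-SVP in the gas phase stands at 11.8 kcal/mol above the complex of the two partners; C7-C9 is 2.34 Å long (bond order 0.29), O5-C8 is 1.78 Å long (0.57). From the point at 50% of that stretch the energy has 25.8 kcal/mol yet to fall to the minimum at the product end of the path. The calculation gives a reaction energy of -14.0 kcal/mol between the minima at the two ends of the path, in electronic energy at B3LYP-D3(BJ)/def2-SVP in the gas phase.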